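I take the step as drawn: `C[S@:8](=[O:3])[CH2:2][CH2:6]C1CC1>>C[S:8][OH:3].C1CC1[CH:6]=[CH2:2]`. I read the left side group by group. S8 carries a methyl group, O3 and C2. C2 is a methylene carbon, and its other neighbour is C6. C6 carries a cyclopropyl group and H6. C6 also holds one further hydrogen, and that one stays. C2 has two hydrogens on both sides. The handedness at S8 is marked on the left, so S8 is a stereocentre in the reactant. S8 has no such mark on the right.

Now the right side. I see two molecules. One holds the methyl group, S8, O3 and H6. The other holds C6, C2 and the cyclopropyl group. The cyclopropyl ring has three carbons, and it is drawn the same on both sides. The methyl group stays on S8. I write that down and move on.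

Now the changes, bond by bond. H6-O3 forms. H6-C6 breaks. C2-S8 breaks. C6-C2 rises to a double bond. H6 is the one hydrogen that moves: it starts on C6 and ends on O3. The chain between those two atoms runs through C2 and S8. The sulfur-oxygen link is drawn double on the left and single on the right. I commit to that reading.

As drawn, from left to right, this step is a sulfoxide syn elimination.

The drawing is done, and I turn to the path. I fix the scale here: energies are given in electronic energy at B3LYP-D3(BJ)/def2-SVP in the gas phase, unless something else is named, and a barrier is counted from the minimum at the reactant end of the path. One convention joins it: bond orders are Wiberg bond orders in the IAO basis. The path has a single stage.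

Where does the transition state lie? The transition state lies at 51% of the stretch of the path in which the bonds change.

How far have H6-O3, H6-C6 and C2-S8 changed there? The three forming and breaking bonds have made 51% of their change in bond order at the transition state, on average: by that measure (under 40% early, over 60% late) it is central; where it lies on the way, in per cent of the stretch, is another measure.

I stay at that place and watch H6, O3, C6, C2 and S8. At 51% of the stretch of the path in which the bonds change the electronic energy at B3LYP-D3(BJ)/def2-SVP in the gas phase is 24.4 kcal/mol above the minimum at the reactant end of the path, with H6-O3 at 1.29 Å (bond order 0.41), H6-C6 at 1.33 Å (0.47), C2-S8 at 2.41 Å (0.42).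

How high is the climb? The calculation gives a barrier in electronic energy above the minimum at the reactant end of the path at B3LYP-D3(BJ)/def2-SVP in the gas phase that comes to 24.4 kcal/mol. Beside it stands a barrier in electronic energy above the minimum at the reactant end of the path at ωB97M-V/def2-TZVP//B3LYP-D3(BJ)/def2-SVP in the gas phase that comes to 36.6 kcal/mol.

I go on along the path and look at H6-O3, H6-C6 and C2-S8 again. At 97% of the stretch of the path in which the bonds change the electronic energy at B3LYP-D3(BJ)/def2-SVP in the gas phase is 8.4 kcal/mol above the minimum at the reactant end of the path, with H6-O3 at 0.99 Å (bond order 0.80), H6-C6 at 1.93 Å (0.06), C2-S8 at 2.80 Å (0.08). The point at 97% of that stretch is not the path's end: its energy stands 7.8 kcal/mol above the minimum at the product end of the path. For the step as a whole the calculation finds a reaction energy of 0.6 kcal/mol in electronic energy between the minima at the two ends of the path at B3LYP-D3(BJ)/def2-SVP in the gas phase. Oxidised sulfur needs a larger basis than def2-SVP. On the same geometries the more reliable ωB97M-V/def2-TZVP gives this step a reaction energy of +10.2 kcal/mol.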